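Let us start at the reactant end, with two separate molecules and nothing yet joined. You have `C/[N+:2]([CH2-:8])=[CH:7]\C#N`, in which the positively charged nitrogen N2 carries a methyl group, a methylene end C8 drawn with the negative charge, and a double bond to C7, the carbon that holds the cyano group. Beside it stands `NC(=O)[CH:1]=[CH2:9]`, an alkene whose carbon C1 bears the amide group and whose other end C9 is a plain methylene.

What has to happen to reach `C[N:2]1[CH2:8][C@@H:1](C(N)=O)[CH2:9][C@@H:7]1C#N`? Read the labels. C7-C9 forms, and C8-C1 forms, so a ring closes. Count its members in the drawn product: N2, C8, C1, C9 and C7, a five-membered ring with the nitrogen still carrying its methyl group. C9-C1 drops to a single bond as the alkene is used up, and N2-C7 drops to a single bond too. The formal charges on N2 and C8 are gone in the product. The shape of the transition state in the calculation is exo, with the alkene partner s-cis.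

Now the open questions. How high is the barrier? Where on the path does the transition state lie? How do the two new bonds stand against each other as the ring closes? And does the path run in one piece?

You need two conventions to follow the numbers. For the energies, unless something else is named, an energy here is an electronic energy at B3LYP-D3(BJ)/def2-SVP in the gas phase, and a barrier is counted from the complex of the two partners. For the bonds, the bond orders are of Wiberg's kind, in the IAO basis.

Look at the two gaps that must close, from C7 to C9 and from C8 to C1, at the start of the stretch. 1% into the stretch of the path in which the bonds change, the electronic energy at B3LYP-D3(BJ)/def2-SVP in the gas phase stands at 0.4 kcal/mol above the complex of the two partners; C7-C9 is 2.64 Å long (bond order 0.12), C8-C1 is 2.81 Å long (0.08).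

How high is the top? The calculation finds a 1.6 kcal/mol barrier in electronic energy above the complex of the two partners at B3LYP-D3(BJ)/def2-SVP in the gas phase. On the same geometries, the second method yields a 2.0 kcal/mol barrier in electronic energy above the complex of the two partners at ωB97M-V/def2-TZVP//B3LYP-D3(BJ)/def2-SVP in the gas phase.

And where is that top? In the computed path the transition state comes at 28% of the stretch of the path in which the bonds change. As for its character, judged by how far the bond changes have come, the transition state is early.

What about the two new bonds? Each has its own mark on the path. C7-C9 is half changed at 47% of the stretch of the path in which the bonds change. C8-C1 is half changed at 57% of that stretch.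

It is worth stopping in the middle of the stretch to see both contacts there. 50% into the stretch of the path in which the bonds change, the electronic energy at B3LYP-D3(BJ)/def2-SVP in the gas phase stands at 1.8 kcal/mol below the complex of the two partners; C7-C9 is 2.07 Å long (bond order 0.55), C8-C1 is 2.31 Å long (0.42).

Does anything interrupt the run to the ring? On this, the path has a single stage.

Last, go to the product end and look once again at the same two distances, now as ring bonds of the five-membered ring, and at the energy that goes with them. 97% into the stretch of the path in which the bonds change, the electronic energy at B3LYP-D3(BJ)/def2-SVP in the gas phase stands at 36.1 kcal/mol below the complex of the two partners; C7-C9 is 1.62 Å long (bond order 0.92), C8-C1 is 1.77 Å long (0.86).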